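`CCCC[S:2]C.C1C[CH:6]([Br:5])C1`

You asked how the sulfur gets onto the ring carbon in this reaction, and how high the climb is on the way, so let us take it slowly.

S2 carries a butyl group and a methyl group. C6 carries Br5 and one hydrogen. The ring of the bromide has four carbon atoms. The whole reaction as drawn is `CCCC[S:2]C.C1C[CH:6]([Br:5])C1>>CCCC[S@@+:2](C)[CH:6]1CCC1.[Br-:5]`. On the right, S2 bears three carbon groups and a positive charge, and bromide stands alone as an anion. So S2-C6 forms and C6-Br5 breaks. The step drawn here, read from left to right, is a bimolecular alkylation of a sulfide by an alkyl halide to a sulfonium salt.

Before any calculation, the forecaster reasoned from these structures alone. The forecaster reasoned that bond making and bond breaking would share a single transition state with no intermediate. The forecaster judged that the butyl and methyl groups would leave S2 a competent attacker but a weak one. The forecaster argued that the compressed ring angle would resist flattening at C6 and that this would raise the barrier. Bromine should help as a good leaving group. The forecaster inferred a value for the barrier from these points. The forecaster assumed that the ion pair would lie above the neutral complex, so the transition state should be late. The forecaster reasoned that a weak attacker on a resistant carbon would let C6-Br5 change before S2-C6.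

Now we can turn to the calculation, and its footing comes next. The level is B3LYP-D3(BJ)/ma-def2-SVP (with p functions on hydrogen) in a conductor-like polarizable continuum model of acetonitrile and the energies are given in electronic energy, unless something else is named; a barrier is counted from the complex of the two partners; the geometries were optimised in that medium too. By bond order is meant the Wiberg bond order in the IAO basis, by charge the IAO charge.

The blind forecast that the path would run in one stage holds: the path has a single stage.

The two atoms to watch are S2 and Br5, each at its distance from C6. At 2% of the stretch of the path in which the bonds change the electronic energy at B3LYP-D3(BJ)/ma-def2-SVP (with p functions on hydrogen) in a conductor-like polarizable continuum model of acetonitrile is 6.8 kcal/mol above the complex of the two partners, with S2-C6 at 3.15 Å (bond order 0.02), C6-Br5 at 2.18 Å (0.84).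

Where does the transition state lie? The transition state comes at 48% of the stretch of the path in which the bonds change. Return to S2-C6 and C6-Br5 at that place. At 48% of the stretch of the path in which the bonds change the electronic energy at B3LYP-D3(BJ)/ma-def2-SVP (with p functions on hydrogen) in a conductor-like polarizable continuum model of acetonitrile is 18.2 kcal/mol above the complex of the two partners, with S2-C6 at 2.65 Å (bond order 0.30), C6-Br5 at 2.66 Å (0.37).

The climb comes out as a 24.0 kcal/mol barrier in electronic energy above the complex of the two partners at ωB97M-V/def2-TZVP//B3LYP-D3(BJ)/ma-def2-SVP (with p functions on hydrogen) in a conductor-like polarizable continuum model of acetonitrile. On the path itself the calculation has an 18.2 kcal/mol barrier in electronic energy above the complex of the two partners at B3LYP-D3(BJ)/ma-def2-SVP (with p functions on hydrogen) in a conductor-like polarizable continuum model of acetonitrile. The blind forecast of 28.0 kcal/mol for the barrier in electronic energy above the complex of the two partners at B3LYP-D3(BJ)/ma-def2-SVP (with p functions on hydrogen) in a conductor-like polarizable continuum model of acetonitrile was 9.8 kcal/mol too high.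

Now the position of that saddle point. The blind forecast that the transition state would be late does not hold: the two forming and breaking bonds have made 46% of their change in bond order at the transition state, on average: by that measure (under 40% early, over 60% late) it is central; where it lies on the way, in per cent of the stretch, is another measure.

And do the two bonds change together or one after the other? The blind forecast that C6-Br5 would change before S2-C6 along the path has the numbers leaning in its favour: they put C6-Br5 ahead, though not by enough on every measure for a firm call.

Finally, at 48% of the stretch of the path in which the bonds change the path is not yet at its end: the energy there lies 30.2 kcal/mol above the minimum at the product end of the path. The calculation gives a reaction energy of -12.0 kcal/mol in electronic energy between the minima at the two ends of the path at B3LYP-D3(BJ)/ma-def2-SVP (with p functions on hydrogen) in a conductor-like polarizable continuum model of acetonitrile. The forecaster's assumption that the ion pair would lie above the neutral complex does not hold at this level.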